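The forecaster's first look fell on the ring in this reaction: `O=[N+]([O-])c1ccc([C:1]2=[CH:8][C:5](=O)[C@H:6]2Cl)cc1>>O=[N+]([O-])c1ccc(/[C:1]([CH:8]=[C:5]=O)=[CH:6]/Cl)cc1`.

The step drawn here, read from left to right, is an electrocyclic ring opening of a cyclobutenone to a vinylketene.

What do the structures show? The reactant has a four-membered ring. It carries the carbonyl oxygen on C5, the chlorine on C6 and the nitrophenyl group on C1. As drawn, C5-C6 breaks, C5-C8 rises to a double bond, C1-C6 rises to a double bond and C8-C1 drops to a single bond. In the product, C5 is joined by double bonds to C8 and to the oxygen, which makes the ketene end of the chain.

How high should the barrier be? The forecaster reasoned that the carbonyl next to the breaking bond would weaken it. It mistakenly expected the chlorine on C6 to rotate outward, a motion that should lower the barrier relative to an unsubstituted cyclobutenone; the drawn product has the chlorine cis to C8, so it rotates inward. The nitrophenyl group was thought to give some stabilization to the transition state. The forecaster concluded that the barrier should lie somewhat below that of the parent ring opening.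

What should the transition state look like? The forecaster pictured C5-C6 stretched well past a normal single bond, with the ring not yet fully opened. It judged that the bond would stand about midway between intact and broken and that the ketene would be only partly formed. The forecaster concluded that the transition state should be central.

Now the energies. For all that comes, the level is ωB97M-V/def2-TZVP//B3LYP-D3(BJ)/def2-SVP in the gas phase and the energies are given in electronic energy, unless something else is named; a barrier is counted from the reactant at its lowest located minimum. The two sides of the step lie apart by a reaction energy of -0.5 kcal/mol in electronic energy between the separate, relaxed molecules of the two sides at ωB97M-V/def2-TZVP//B3LYP-D3(BJ)/def2-SVP in the gas phase. The climb comes out as a barrier of 34.5 kcal/mol in electronic energy above the reactant at its lowest located minimum at ωB97M-V/def2-TZVP//B3LYP-D3(BJ)/def2-SVP in the gas phase. The blind forecast of 26.0 kcal/mol for the barrier in electronic energy above the reactant at its lowest located minimum at ωB97M-V/def2-TZVP//B3LYP-D3(BJ)/def2-SVP in the gas phase lies 8.5 kcal/mol under the calculated value.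

What kind of point is the top of that climb? The optimised structure carries a single imaginary frequency of 588i cm-1.

What distance separates C5 and C6 along the way? The calculation has a C5-C6 distance of 1.57 Å at the reactant end of the path and a C5-C6 distance of 2.15 Å at the transition state. The forecast of 2.15 Å for C5-C6 is exactly the calculated value and counts as a hit.

What happens to the charges at these two atoms? Here bond orders are Wiberg bond orders in the IAO basis and charges are IAO charges, at B3LYP-D3(BJ)/def2-SVP. The optimised structures hold 0.37 e on C5 at the reactant end of the path and 0.42 e on C5 at the transition state. Across the breaking bond stand -0.15 e on C6 at the reactant end of the path and -0.25 e on C6 at the transition state.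

How far have the bonds come at the saddle point? The breaking bond shows a C5-C6 bond order of 0.39, and C5-C6 has made 60% of its change in bond order. Around the rest of the opening chain, the same structure has a C5-C8 bond order of 1.34, a C8-C1 bond order of 1.35 and a C1-C6 bond order of 1.28. Along the path the bonds change in one stage.

Where does the transition state stand on that path? The blind forecast that the transition state would be central does not hold: this is a late transition state.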